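Start with the drawing: `COc1ccc([C@:2]2(C)[CH:1]=[CH:7][CH2:9][S:6]2(=O)=O)cc1>>COc1ccc(/[C:2](C)=[CH:1]\[CH:7]=[CH2:9])cc1.O=[S:6]=O`. C2 carries a methyl group and a para-methoxyphenyl ring, and it is also bonded to C1 and S6. C9, on the other side of S6, is a plain methylene. C1 and C7 each hold one hydrogen and share the ring double bond. S6 carries two oxygens. The ring has five members.

Reading across the arrow, C2-S6 and C9-S6 break. C2-C1 and C7-C9 rise to double bonds, and C1-C7 drops to a single bond. The step drawn here, read from left to right, is a cheletropic loss of sulfur dioxide from a 3-sulfolene to a diene.

Now for what the structures alone suggested before any calculation. The forecaster reasoned that the aryl ring on C2 would ease the stretching of C2-S6, and that the methoxy group would add to this. It expected the aryl and methyl groups to ease the barrier relative to the unsubstituted ring. The forecaster argued that losing two strong carbon-sulfur bonds would leave the reaction energy positive, and that sulfur dioxide would only partly make up for them. It thought conjugation of the new double bonds with the aryl ring should soften that cost.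

What follows is electronic energy at ωB97M-V/def2-TZVP on geometries from B3LYP-D3(BJ)/def2-SVP in the gas phase wherever nothing else is named, with each barrier counted from the reactant at its lowest located minimum. The saddle point of this step sits at a 31.2 kcal/mol barrier in electronic energy above the reactant at its lowest located minimum at ωB97M-V/def2-TZVP//B3LYP-D3(BJ)/def2-SVP in the gas phase. The blind forecast of 29.0 kcal/mol for the barrier in electronic energy above the reactant at its lowest located minimum at ωB97M-V/def2-TZVP//B3LYP-D3(BJ)/def2-SVP in the gas phase came out 2.2 kcal/mol too low.

That one saddle point can be quoted in several ways. Zero-point energy is the vibrational energy that a molecule keeps even at absolute zero. Including it, the step shows a 29.0 kcal/mol barrier in electronic energy with zero-point energy above the reactant at its lowest located minimum at ωB97M-V/def2-TZVP//B3LYP-D3(BJ)/def2-SVP in the gas phase. Next on the ladder stands a 29.5 kcal/mol barrier in enthalpy above the reactant at its lowest located minimum at ωB97M-V/def2-TZVP//B3LYP-D3(BJ)/def2-SVP in the gas phase. Then comes a 28.0 kcal/mol barrier in free energy (harmonic, 1 atm) above the reactant at its lowest located minimum at ωB97M-V/def2-TZVP//B3LYP-D3(BJ)/def2-SVP in the gas phase. The treatment of the soft vibrations gives a 28.1 kcal/mol barrier in free energy (low modes after Grimme, 1 atm) above the reactant at its lowest located minimum at ωB97M-V/def2-TZVP//B3LYP-D3(BJ)/def2-SVP in the gas phase. The standard state then comes in, with a 28.0 kcal/mol barrier in free energy (harmonic, 1 M) above the reactant at its lowest located minimum at ωB97M-V/def2-TZVP//B3LYP-D3(BJ)/def2-SVP in the gas phase and a 28.1 kcal/mol barrier in free energy (low modes after Grimme, 1 M) above the reactant at its lowest located minimum at ωB97M-V/def2-TZVP//B3LYP-D3(BJ)/def2-SVP in the gas phase.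

The starting point is a separate choice. A second one gives a 30.9 kcal/mol barrier in electronic energy above the minimum at the reactant end of the path at ωB97M-V/def2-TZVP//B3LYP-D3(BJ)/def2-SVP in the gas phase.

What remains is where the step leads. At the far end of the path the calculation has a reaction energy in electronic energy between the minima at the two ends of the path at ωB97M-V/def2-TZVP//B3LYP-D3(BJ)/def2-SVP in the gas phase that comes to 10.7 kcal/mol. The method behind the geometries arrives at a reaction energy in electronic energy between the minima at the two ends of the path at B3LYP-D3(BJ)/def2-SVP in the gas phase that comes to -1.2 kcal/mol. The diene and sulfur dioxide can also be taken apart, each molecule standing alone. That count gives a reaction energy in electronic energy between the separate, relaxed molecules of the two sides at ωB97M-V/def2-TZVP//B3LYP-D3(BJ)/def2-SVP in the gas phase that comes to 14.5 kcal/mol. The blind forecast of 10.0 kcal/mol for the reaction energy in electronic energy between the separate, relaxed molecules of the two sides at ωB97M-V/def2-TZVP//B3LYP-D3(BJ)/def2-SVP in the gas phase came out 4.5 kcal/mol too low.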